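Look at the reaction as drawn, and start with the groups on and next to the reacting atoms: `Fc1c(F)c(F)c([C:1]#[N+:2][S-:3])c(F)c1F.C[C:7]#[C:6]CO>>C[c:7]1[s:3][n:2][c:1](-c2c(F)c(F)c(F)c(F)c2F)[c:6]1CO`. As drawn, from left to right, this step is a 1,3-dipolar cycloaddition of a nitrile sulfide to an alkyne. What sits on the reacting atoms of the nitrile sulfide? A chain of three atoms, C1, N2 and S3, is attached to a pentafluorophenyl ring. C1 carries that ring, and the five other ring carbons each bear a fluorine atom. C1 and N2 are joined by a triple bond. N2 bears the formal plus charge and S3 the formal minus charge. S3 is bonded to N2 alone and stands at the end of the chain.

Now the alkyne. C6 and C7 are the two carbons of its triple bond, and each carries one group: C7 a methyl group, C6 a hydroxymethyl group. The hydroxyl oxygen stands one carbon away from C6, and none of its bonds changes.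

Which atoms meet which? The two ends of the chain, C1 and S3, are the atoms that take on new partners. C1-C6 forms, a new carbon-carbon bond between the carbon bearing the fluorinated ring and the carbon bearing the hydroxymethyl group. S3-C7 forms, a new sulfur-carbon bond to the carbon bearing the methyl group. And the two triple bonds? C1-N2 is drawn triple in the nitrile sulfide and as a ring bond in the product, and the same goes for C6-C7. No atom leaves either molecule.

What you get is a neutral five-membered ring of C1, N2, S3, C7 and C6, which keeps the pentafluorophenyl ring on C1, the hydroxymethyl group on C6 and the methyl group on C7.

Counted from the separated molecules; in this class two molecules meet at the saddle point; all at B3LYP-D3(BJ)/def2-SVP, geometries and harmonic frequencies too, as ideal gases at 298.15 K and 1 atm each. Added here are the changes in zero-point energy and thermal enthalpy and the entropy term, which is minus the temperature times the change in entropy. This reaction's barrier: 5.0 kcal/mol in electronic energy, 19.4 kcal/mol in free energy; the correction is +14.4 kcal/mol. Two molecules become one unit at the saddle point, so free motion turns into vibration: the entropy term alone comes to +13.8 kcal/mol. In the 337 reactions counted for this class the median correction is +12.0 kcal/mol, four in five from +10.6 kcal/mol to +13.8 kcal/mol; here it lies over that range. A margin of 1.8 kcal/mol around the electronic barrier plus 12.0 kcal/mol took in at least four in five of these reactions: keep it for a further reaction. This reaction's own sum, 17.0 kcal/mol, misses the computed 19.4 kcal/mol by 2.4 kcal/mol: outside the margin.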